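`CC(C)C/[CH:5]=[CH:4]\[O:2][CH2:8]/[CH:3]=[CH:6]/C`

Take nothing on trust here; start with what the drawing alone fixes. One bond has to be made, C5-C6, and one has to be broken, O2-C8. The reactant is `CC(C)C/[CH:5]=[CH:4]\[O:2][CH2:8]/[CH:3]=[CH:6]/C`, an ether in which O2 links a vinyl carbon, C4, to an allylic methylene, C8. The product is `CC(C)C[C@@H:5]([C@H:6](C)[CH:3]=[CH2:8])[CH:4]=[O:2]`, an aldehyde that carries a terminal vinyl group.

The other four bonds of the set can be read off the same two drawings. C4-O2 rises to a double bond, and so does C8-C3. C5-C4 drops to a single bond, and so does C3-C6. Follow the atoms round: C5, C4, O2, C8, C3, C6, and back to C5 through the new bond. The reacting atoms form a ring of six atoms at the transition state, and the calculation has it as a boat.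

That much is bookkeeping. What has to be known beyond it? Does O2 let go of C8 while C5 and C6 are still apart, or do the two events run side by side? Where on the path does the transition state lie? How high is it?

A question about how far a bond has come needs a yardstick, and here bond orders are Wiberg bond orders in the IAO basis and charges are IAO charges. An energy needs a convention too: the level is B3LYP-D3(BJ)/def2-SVP in the gas phase and the energies are given in electronic energy, unless something else is named; a barrier is counted from the minimum at the reactant end of the path.

Now walk the path from the reactant end. The thing to look at on the way up is the pair of distances at the two ends of the ring, the ether bond at one end and the gap between the two carbons at the other. The calculation finds that at 26% of the stretch of the path in which the bonds change the electronic energy at B3LYP-D3(BJ)/def2-SVP in the gas phase is 28.0 kcal/mol above the minimum at the reactant end of the path, with C5-C6 at 2.63 Å (bond order 0.12), O2-C8 at 1.87 Å (0.53).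

What does a sceptic ask next? Whether the top has been passed, and where the two distances stand a stretch further on. Look again at the same two contacts: at 51% of that stretch the energy is 29.0 kcal/mol, with C5-C6 at 2.40 Å (bond order 0.37), O2-C8 at 2.19 Å (0.21).

Between those two stations lies the summit, and its place can be named, for the transition state lies at 41% of the stretch of the path in which the bonds change. The climb to it comes out as a barrier of 30.1 kcal/mol in electronic energy above the minimum at the reactant end of the path at B3LYP-D3(BJ)/def2-SVP in the gas phase. Is that height tied to one method? A single-point energy on the same geometry gives a barrier of 36.9 kcal/mol in electronic energy above the minimum at the reactant end of the path at ωB97M-V/def2-TZVP//B3LYP-D3(BJ)/def2-SVP in the gas phase.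

The height is then given twice over, and the place of the summit once. That leaves the question of sequence, which the two stations display in numbers and which the analysis of the whole path settles by itself: along the path O2-C8 changes before C5-C6.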